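What has to be made and broken in `C1C[N+:9]([O-:1])=[CH:5]C1.C/[CH:4]=[CH:8]/CO>>C[C@H:4]1[O:1][N:9]2CCC[C@H:5]2[C@@H:8]1CO`, between which labelled atoms, and where does this step stand within its class? As drawn, from left to right, this step is a 1,3-dipolar cycloaddition of a nitrone to an alkene. The bonds to be made are C5-C8 and O1-C4, while C5-N9 and C8-C4 are the double bonds that give way, each of them dropping to a single bond. On the left stands a cyclic nitrone, a five-membered ring of N9, C5 and three methylene carbons, in which N9 carries a formal positive charge and its oxygen O1 a formal negative one; C5 bears one hydrogen. Its partner is an alkene drawn trans: C4 bears a methyl group and one hydrogen, and C8 bears a hydroxymethyl group and one hydrogen. On the right stands a single neutral molecule with two five-membered rings that share C5-N9: the ring of the nitrone and a new isoxazolidine ring of O1, N9, C5, C8 and C4. C4, C5 and C8 are stereocentres there, each drawn with a defined configuration. The transition state of this step is endo, with the methyl group as the reference group. All energies are electronic energies in the gas phase; both levels are run on one set of geometries, from B3LYP-D3(BJ)/def2-SVP; each reaction energy is taken between the separate, relaxed molecules of the two sides. This step's reaction energy is -32.7 kcal/mol at B3LYP-D3(BJ)/def2-SVP and -36.5 kcal/mol at ωB97M-V/def2-TZVP: a shift of -3.8 kcal/mol. Within the class, over 482 counted steps, the median shift is -3.8 kcal/mol and eight of ten fall between -6.0 kcal/mol and -2.4 kcal/mol; among those counted, this step lies inside that span. With a further step of this class in hand, the class's rule gives that step's reaction energy at ωB97M-V/def2-TZVP as the one at B3LYP-D3(BJ)/def2-SVP less 3.8 kcal/mol; 2.2 kcal/mol is the margin (how far that span reaches from its median); that margin is on the change of level alone. Worked on this step, -32.7 kcal/mol less 3.8 kcal/mol makes -36.5 kcal/mol: the value at ωB97M-V/def2-TZVP, to the tenth.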